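What sits at the reacting atoms of `COC(=O)[CH:5]=[N+:1]=[N-:8].C[C:4](C)=[S:9]>>COC(=O)[C@@H:5]1[N:1]=[N:8][C:4](C)(C)[S:9]1`? Start with the left side, where you see two molecules. In the diazo compound, C5 carries a methyl ester group and one hydrogen and is doubly bonded to N1, which is doubly bonded to the end nitrogen N8. N1 bears a formal plus charge and N8 a formal minus charge. In the thioketone, C4 carries two methyl groups and is doubly bonded to S9. The step drawn here, read from left to right, is a 1,3-dipolar cycloaddition of a diazo compound to a thiocarbonyl group. What is new on the right? C5-S9 forms and N8-C4 forms, two new bonds, each joining one molecule to the other. And what is gone? No atom leaves. C5-N1 drops to a single bond, and S9-C4 drops to a single bond. The product is a neutral five-membered ring, running C5, N1, N8, C4, S9 and closing on C5, with a double bond between the two nitrogens. Its C5 holds the ester group, the hydrogen, N1 and S9, and is drawn with one configuration. Its C4 holds both methyl groups, N8 and S9. The comparison is of electronic energies in the gas phase; the geometries come from B3LYP-D3(BJ)/def2-SVP and stay the same at both levels; each reaction energy is taken between the separate, relaxed molecules of the two sides. From B3LYP-D3(BJ)/def2-SVP to ωB97M-V/def2-TZVP this step's reaction energy goes from -23.5 kcal/mol to -28.1 kcal/mol: the reaction energy shifts by -4.6 kcal/mol. Among the 71 steps counted for this class, the median shift is -5.2 kcal/mol, with eight of ten between -6.2 kcal/mol and -4.2 kcal/mol; this step, one of those counted, lies inside that span. On a further step of the class, its reaction energy at B3LYP-D3(BJ)/def2-SVP less 5.2 kcal/mol stands for the one at ωB97M-V/def2-TZVP, usually to within 1.0 kcal/mol, that span's farthest reach from its median; the margin tells how well the one level can stand in for the other in this class, not how accurate either is. Applied to this step, the rule turns -23.5 kcal/mol into -28.7 kcal/mol (less 5.2 kcal/mol); the value computed at ωB97M-V/def2-TZVP is -28.1 kcal/mol, a gap of 0.6 kcal/mol, inside the margin.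

How often such an estimate holds was counted on some computed cases of the class; for further cases it may hold less often.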